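A: Take `C[Si](C)(C)c1cc[c:1](-[c:7]2[n:4][o:2][c:8](=O)[o:6]2)o1>>C[Si](C)(C)c1cc[c:1]([N:4]=[C:7]=[O:6])o1.O=[C:8]=[O:2]`: C1-N4 has to form, and C1-C7, N4-O2 and C8-O6 have to break.

B: Where do these atoms sit in the reactant, `C[Si](C)(C)c1ccc(-c2noc(=O)o2)o1`?

A: C1 is a furan carbon next to the ring oxygen, and the trimethylsilyl group stands on the other carbon next to that oxygen. C1 is joined to C7 of a second ring, a five-membered one made of C7, N4, O2, C8 and O6. C8 also bears a carbonyl oxygen outside that ring.

B: Which atoms of that ring end up where?

A: N4-O2 and C8-O6 break, and the ring is open. One fragment holds O2, C8 and the carbonyl oxygen: that is carbon dioxide, `O=C=O`. The other fragment holds C7, N4 and O6, with the furan on C7.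

B: In `C[Si](C)(C)c1cc[c:1]([N:4]=[C:7]=[O:6])o1` the furan stands on N4, and C7 is the middle of the chain of N4, C7 and O6. What has to happen at C1?

A: C1-C7 breaks and C1-N4 forms: the furan ring shifts from carbon to the neighbouring nitrogen. C1 keeps its place in the furan ring.

B: And the bonds that remain in the two fragments?

A: C7-O6 rises to a double bond, and N4, C7 and O6 make up an isocyanate group. O2-C8 rises to a double bond as well, and C8 ends with two double bonds to oxygen.

B: How high is the saddle point of this step above the reactant end?

A: No structure was relaxed in a solvent: each number there rests on single points at the gas-phase geometries and is set against the gas phase; energies are electronic, at B3LYP-D3(BJ)/def2-SVP, the barrier counted from the minimum at the reactant end of the path; 0.5 kcal/mol or less counts as about the same. The calculation gives a barrier of 39.1 kcal/mol in the gas phase for this step.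

B: In the conductor-like model acetonitrile lowers the barrier by 0.8 kcal/mol and toluene lowers it by 0.4 kcal/mol: the second counts as about the same as in the gas phase.

A: In SMD acetonitrile lowers the barrier by 1.1 kcal/mol and toluene lowers it by 0.6 kcal/mol.

B: For each solvent the two continuum models, the conductor-like one and SMD, give barriers within 0.5 kcal/mol of each other.

A: By charge is meant the IAO charge. The labelled atoms are C1, N4, C7, O6, O2 and C8 as drawn: C1-N4 forms, C1-C7, N4-O2 and C8-O6 break, and C7-O6 and O2-C8 rise to double bonds.

B: At the transition state the labelled atoms bear 0.40 e more charge, signs aside, than at the reactant end of the path.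

A: Take 100 steps computed alike whose labelled atoms bear over 0.10 e more charge, signs aside, at the transition state: acetonitrile in the conductor-like model lowers the barrier in 62 of them, leaves it about the same in 21 and raises it in 17; this step is among the 62 with the lower barrier; in SMD acetonitrile lowers this step's barrier.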